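The phenoxy member: `C[C@@H:1](Oc1ccccc1)[C:5](=O)[N:9]=[N+:4]=[N-:3]>>C[C@@H:1](Oc1ccccc1)[N:9]=[C:5]=O.[N:4]#[N:3]`. The methoxymethyl member: `COC[C@H:1](C)[C:5](=O)[N:9]=[N+:4]=[N-:3]>>COC[C@H:1](C)[N:9]=[C:5]=O.[N:4]#[N:3]`. As drawn, from left to right, either reaction is a Curtius rearrangement.

Same in both: each molecule is an acyl azide. C5 is the carbonyl carbon, bonded to its oxygen, to C1 and to N9, and N9, N4 and N3 make up the azide chain. C1 is a stereocentre carrying a hydrogen and a methyl group besides C5. The same bonds change in both reactions: C1-N9 forms, C1-C5 breaks and N9-N4 breaks. C5-N9 rises to a double bond, and N4-N3 ends as a triple bond. The one thing changed is the remaining group on C1, so it sits directly on a reacting atom, one that gains a bond and loses a bond. In the phenoxy member that group is an ether oxygen bonded to C1 and carrying a phenyl ring, which puts the oxygen one bond from C1. In the methoxymethyl member it is a methylene carbon bonded to C1, then an ether oxygen, then a methyl group, which puts the oxygen two bonds from C1. Products: each member gives an isocyanate, in which N9 stands between C1 and C5, plus dinitrogen from N4 and N3.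

Gaps of 1.0 kcal/mol or less are left uncalled; every barrier below is computed at B3LYP-D3(BJ)/def2-SVP in the gas phase; both kinds of energy rest on the geometries computed at B3LYP-D3(BJ)/def2-SVP, and the harmonic frequencies are computed there too; the two barriers have the same kind of zero: the reactant at its lowest located minimum; the free energies are for 298.15 K, each molecule taken as an ideal gas at 1 atm. In electronic energy the barrier is 35.0 kcal/mol for the phenoxy member and 35.7 kcal/mol for the methoxymethyl member, a gap of 0.7 kcal/mol: too close to call. For the phenoxy member the barrier in free energy is 31.1 kcal/mol, for the methoxymethyl member it is 32.4 kcal/mol; the phenoxy member's is the lower by 1.3 kcal/mol. The barriers move by -3.9 kcal/mol for the phenoxy member and by -3.3 kcal/mol for the methoxymethyl member between electronic energy and free energy; the gap between the two, counted as the methoxymethyl member's barrier less the phenoxy member's, changes from +0.7 kcal/mol to +1.3 kcal/mol, by 0.6 kcal/mol. Taking the counted pairs of the class together, 297 pairs of 203 reactions, barriers move by 3.7 kcal/mol in the median, gaps by 0.4 kcal/mol, each taken without its sign; in eight of ten pairs the gap moves by 0.6 kcal/mol at most; 146 of the pairs have a gap that is called in electronic energy: in free energy the order is kept in 126 of these, turned round in none and too close to call in 20; this pair is one of those counted. When a further pair of the class is taken up, the gap in electronic energy carries over to free energy as it is, within 0.6 kcal/mol in eight cases of ten; the barriers themselves move at least twice as far: 3.7 kcal/mol in the median against 0.4 kcal/mol; the 0.6 kcal/mol comes from the spread of the gaps' moves and says nothing of the error of the harmonic treatment. For this pair the gap's move is 0.6 kcal/mol: within the 0.6 kcal/mol that covers eight cases of ten; the order of the two is too close to call in electronic energy and called in free energy, with the phenoxy member the lower.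

How often such an estimate holds was counted on some computed cases of the class; for further cases it may hold less often.

Outside that comparison, on the same geometries, the more reliable ωB97M-V/def2-TZVP gives electronic barriers of 29.0 kcal/mol for the phenoxy member and 27.9 kcal/mol for the methoxymethyl member. By those values the methoxymethyl member has the lower barrier. In free energy, by the same corrections as above, they become 25.1 kcal/mol for the phenoxy member and 24.6 kcal/mol for the methoxymethyl member, so there the two barriers are too close to rank.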